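Which bonds have to be made and which broken in `F[C:1]F.C[C:9](C)=[CH:4]Cl>>C[C:9]1(C)[C:1](F)(F)[C@@H:4]1Cl`?

The step drawn here, read from left to right, is an addition of a singlet carbene to an alkene (cyclopropanation). Two bonds have to be made, C1-C9 and C1-C4. No bond breaks as drawn; C9-C4 drops to a single bond. On the left stand two separate molecules. One is the carbene `F[C:1]F`, in which C1 carries two fluorine atoms and has no other bond. The other is the alkene `C[C:9](C)=[CH:4]Cl`, whose double bond joins C9 to C4. C9 carries two methyl groups, and C4 carries a chlorine atom and a hydrogen atom. On the right stands a single molecule, `C[C:9]1(C)[C:1](F)(F)[C@@H:4]1Cl`, a cyclopropane whose three ring atoms are C1, C4 and C9. C4 now bears four different substituents, and the product is drawn with a defined configuration at that atom. C1 and C9 each bear a matching pair, fluorine atoms on C1 and methyl groups on C9.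

All energies are electronic energies in the gas phase; a reaction energy is the difference between the separate, relaxed molecules of the two sides; the geometries come from B3LYP-D3(BJ)/def2-SVP and stay the same at both levels. This step's reaction energy is -50.9 kcal/mol at B3LYP-D3(BJ)/def2-SVP and -45.8 kcal/mol at ωB97M-V/def2-TZVP; the shift is +5.1 kcal/mol. Over 134 counted steps of this class, shifts run from +3.1 kcal/mol to +5.7 kcal/mol in eight cases of ten, with a median of +5.1 kcal/mol; among those counted, this step lies inside that span. For a further step of this class, add 5.1 kcal/mol to the value at B3LYP-D3(BJ)/def2-SVP, and the result estimates its reaction energy at ωB97M-V/def2-TZVP; the margin is 2.0 kcal/mol, as far as that span reaches from the median; that margin is on the change of level alone. On this step -50.9 kcal/mol plus 5.1 kcal/mol gives -45.8 kcal/mol, which is the value computed at ωB97M-V/def2-TZVP to the tenth.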